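The reactant side as drawn is an allene with an amino group on its inner substituted carbon, and next to that carbon sits a carbon bearing a methyl group and two hydroxyl groups.

`C=[C:8]=[C:6](N)[C:3](C)(O)[OH:4]>>C=[C:8]([OH:4])/[C:6](N)=[C:3](\C)O`

One hydroxyl group changes its carbon: C8-O4 forms and C3-O4 breaks. The product as drawn is a diene with a hydroxyl group at either end of the amino-bearing carbon.

Bond by bond, the Wiberg order (IAO basis, at B3LYP-D3(BJ)/def2-SVP) at the reactant end of the path, then at the transition state, then at the product end: C8-O4 0.01, 0.51, 1.05; C3-O4 0.97, 0.51, 0.00; C6-C8 1.79, 1.51, 1.09; C6-C3 0.92, 1.05, 1.59.

A synchronicity of 1 would mean that the bonds that form or break (C8-O4 and C3-O4) have all gone through the same share of their change in bond order at the transition state; it is 1.00, and the bonds that only change their order are not counted in it.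

The reacting atoms close a ring of four atoms at the transition state, with O4 bridging C3 and C8. The transition state has a single imaginary frequency of 658i cm-1; of the stretching of the two forming and breaking bonds in that mode C8-O4 makes up the largest share, 64%.

Again reactant end, transition state, product end of the path: the labelled atoms' IAO charges, at B3LYP-D3(BJ)/def2-SVP, in e: C8 -0.06, 0.16, 0.21; C6 0.05, -0.14, -0.05; C3 0.41, 0.41, 0.25; O4 -0.53, -0.52, -0.47.

C6 is the carbon that carries the amino group, placed between the allene's central carbon and the carbon with the two hydroxyl groups; among the labelled atoms C6 has become more negative by 0.19 e on the way to the transition state, more than any other. C8 is the central carbon of the allene, joined to the terminal methylene group on one side and to C6 on the other, and it is the atom that receives the hydroxyl oxygen; the largest shift toward positive charge among the labelled atoms on the way to the transition state is C8's: 0.22 e.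

The Wiberg orders of an atom's own changing bonds, summed at the reactant end of the path, then at the transition state, then at the product end: C6 (C6-C8 and C6-C3): 2.71, 2.56, 2.68, with its lowest value at the transition state; C8 (C8-O4 and C6-C8): 1.80, 2.02, 2.14, with a value at the transition state that is neither its lowest nor its highest by as much as 0.10.

For this move of a hydroxyl group from the diol carbon to the allene's central carbon, the calculation gives a barrier in electronic energy above the minimum at the reactant end of the path at ωB97M-V/def2-TZVP//B3LYP-D3(BJ)/def2-SVP in the gas phase that comes to 54.0 kcal/mol.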